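What can be read off the drawn structures? The reactant `CO/[C:8](N)=[C:6](\[NH2:1])[CH:3](C)C` is an alkene whose two carbons are C8 and C6. C8 carries a methoxy group and an amino group. C6 carries the amino nitrogen N1 and the isopropyl carbon C3, which itself bears two methyl groups and one hydrogen.

What has changed in the product? In `CO[C:8](N)([C-:6]=[NH2+:1])[CH:3](C)C` the isopropyl group stands on the other carbon. C3-C6 breaks and C3-C8 forms. C8 is now a saturated carbon with four substituents: methoxy, amino, isopropyl and C6. C6 has only two neighbours, C8 and N1, and is drawn with a negative formal charge next to a positively charged N1, with C6-N1 now a double bond. The three reacting atoms C3, C6 and C8 make up a ring of three atoms at the saddle point.

What would one expect from the structures alone? The forecaster reasoned that the step is the reverse of an alkyl shift in a carbene. It reasoned that the product should lie high above the reactant, because the product would keep only the lone pair of N1 as support. The barrier should then stand above the product again, so the forecaster expected a very high barrier. The forecaster pictured C3 bridging the two carbons and bound in part to both. The forecaster argued that so costly a step should give a product-like saddle point, with the breaking bond stretched beyond a normal single bond and the forming bond somewhat shorter than that. The forecaster thought that the substituents on both carbons would feed electron density into the bridge and would keep it compact. It concluded that the forming bond would be the further advanced of the two.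

How long are the two bonds to C3 at the saddle point? In the optimised geometry, C3-C8 at the transition state, 2.10 Å, and C3-C6, 2.12 Å, are about the same. On the forming bond: the blind forecast of 1.95 Å for C3-C8 at the transition state came out 0.15 Å too short, which counts as a hit. On the breaking bond: the forecast of 2.05 Å for C3-C6 came out 0.07 Å too short, which counts as a hit.

How far has each bond changed? A word on the measure comes before the answer: by bond order is meant the Wiberg bond order in the IAO basis, by charge the IAO charge, at B3LYP-D3(BJ)/def2-SVP on the data set's geometries. The calculation gives a bond order of 0.40 for C3-C8 at the transition state and a bond order of 0.35 for C3-C6. As shares of the whole change, C3-C8 stands at 42% of its change in bond order, and C3-C6 stands at 66% of its change in bond order. On the two changing bonds: the blind forecast that C3-C8 would be further along than C3-C6 at the transition state does not hold: at the transition state, C3-C6 is further along than C3-C8.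

Where does that place the saddle point between the two sides? By the calculation, on average the two forming and breaking bonds stand at 54% of their change in bond order at the transition state, and the transition state is central.

What about the two bonds that flank C6? The calculation gives a bond order of 1.33 for C6-N1 at the transition state and a bond order of 1.28 for C6-C8.

How is charge spread over the three-membered ring? The calculation puts 0.33 e on C8, -0.26 e on C6 and -0.10 e on C3.

Now the energies, and with them their convention: barriers are counted from the reactant as the data set optimised it on its own; unless something else is named they are given in electronic energy, in the gas phase, at B3LYP-D3/TZVP. The RGD1 data set reports no path followed from this saddle point at a DFT level; it assigned the saddle point to this reaction with a trained classifier; the energies, at B3LYP-D3/TZVP, are the set's own, and the bond orders and charges are ours, at B3LYP-D3(BJ)/def2-SVP on the set's geometries.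

How high is the barrier? The calculation gives a 68.8 kcal/mol barrier in electronic energy at B3LYP-D3/TZVP in the gas phase (above the reactant as the data set optimised it on its own). On that height: the blind forecast of 62.0 kcal/mol for the barrier in electronic energy at B3LYP-D3/TZVP in the gas phase (above the reactant as the data set optimised it on its own) came out 6.8 kcal/mol too low.

How do the two sides compare? The calculation gives a reaction energy of 31.3 kcal/mol in electronic energy at B3LYP-D3/TZVP in the gas phase (between the molecules of the two sides, each as the data set optimised it on its own).

And the way back, from the product to the alkene? The calculation gives a reverse barrier in electronic energy at B3LYP-D3/TZVP in the gas phase (above the product as the data set optimised it on its own) that comes to 37.5 kcal/mol.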